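`O=[c:5]1[o:1][c:2](-c2cccc(-c3ccc(Br)cc3)c2)[n:6][s:8]1`

A: On C2 of the five-membered ring sits a biaryl group: a benzene ring with a second, bromine-bearing ring meta to C2. C5 stands between O1 and S8 and bears the exocyclic oxygen, and N6 joins C2 to S8. The step as drawn is `O=[c:5]1[o:1][c:2](-c2cccc(-c3ccc(Br)cc3)c2)[n:6][s:8]1>>O=[C:5]=[O:1].Brc1ccc(-c2cccc([C:2]#[N+:6][S-:8])c2)cc1`. As drawn, from left to right, this step is a loss of carbon dioxide from a 1,3,4-oxathiazol-2-one to a nitrile sulfide.

B: Which bonds must change?

A: Two bonds break, C2-O1 and S8-C5, C5-O1 rises to a double bond in carbon dioxide, and C2-N6 rises to a triple bond in the nitrile sulfide.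

B: What would one expect for the barrier from the structures alone?

A: The forecaster reasoned that the ring was fairly stable. It argued that breaking two sigma bonds at once would need thermal activation despite the gain from forming carbon dioxide.

B: And for the energy of the whole step?

A: The forecaster thought that carbon dioxide would be a large stabilising term. It expected the nitrile sulfide to be a high-energy dipole with a weak nitrogen-sulfur bond and separated charges. It concluded that the electronic reaction energy would be uphill.

B: Which convention do we quote, then?

A: For this step, what follows is electronic energy at ωB97M-V/def2-TZVP on geometries from B3LYP-D3(BJ)/def2-SVP in the gas phase wherever nothing else is named, with each barrier counted from the reactant at its lowest located minimum.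

B: How high is the saddle point?

A: The calculation gives a barrier of 41.8 kcal/mol in electronic energy above the reactant at its lowest located minimum at ωB97M-V/def2-TZVP//B3LYP-D3(BJ)/def2-SVP in the gas phase.

B: The blind forecast of 33.0 kcal/mol for the barrier in electronic energy above the reactant at its lowest located minimum at ωB97M-V/def2-TZVP//B3LYP-D3(BJ)/def2-SVP in the gas phase came out 8.8 kcal/mol too low. Now the other kinds of energy, one at a time.

A: Zero-point energy brings a barrier of 39.7 kcal/mol in electronic energy with zero-point energy above the reactant at its lowest located minimum at ωB97M-V/def2-TZVP//B3LYP-D3(BJ)/def2-SVP in the gas phase. Enthalpy gives a barrier of 40.3 kcal/mol in enthalpy above the reactant at its lowest located minimum at ωB97M-V/def2-TZVP//B3LYP-D3(BJ)/def2-SVP in the gas phase.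

B: What exactly is the free energy of activation?

A: It is the quantity that enters the rate constant, with thermal and entropy terms counted at a given temperature. The harmonic treatment yields a barrier of 38.5 kcal/mol in free energy (harmonic, 1 atm) above the reactant at its lowest located minimum at ωB97M-V/def2-TZVP//B3LYP-D3(BJ)/def2-SVP in the gas phase. Treating the low modes after Grimme yields a barrier of 38.9 kcal/mol in free energy (low modes after Grimme, 1 atm) above the reactant at its lowest located minimum at ωB97M-V/def2-TZVP//B3LYP-D3(BJ)/def2-SVP in the gas phase.

B: And the standard state?

A: The two treatments then come to a barrier of 38.5 kcal/mol in free energy (harmonic, 1 M) above the reactant at its lowest located minimum at ωB97M-V/def2-TZVP//B3LYP-D3(BJ)/def2-SVP in the gas phase and a barrier of 38.9 kcal/mol in free energy (low modes after Grimme, 1 M) above the reactant at its lowest located minimum at ωB97M-V/def2-TZVP//B3LYP-D3(BJ)/def2-SVP in the gas phase.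

B: Now keep the geometries and vary the level.

A: With the saddle point and the minima on both sides kept as optimised at B3LYP-D3(BJ)/def2-SVP, the barrier in electronic energy above the reactant at its lowest located minimum in the gas phase comes to 34.1 kcal/mol at B3LYP-D3(BJ)/def2-SVP, 34.7 kcal/mol at B3LYP/6-31G(d), 33.5 kcal/mol at B3LYP-D3(BJ)/def2-TZVP, 40.7 kcal/mol at M06-2X/def2-TZVP and 41.8 kcal/mol at ωB97M-V/def2-TZVP.

B: How does each compare with the level of the geometry?

A: To begin with, in electronic energy in the gas phase, the change from B3LYP-D3(BJ)/def2-SVP to B3LYP/6-31G(d)//B3LYP-D3(BJ)/def2-SVP moves the barrier, counted from the reactant at its lowest located minimum, by 0.5 kcal/mol, which counts as about the same. Then, in electronic energy in the gas phase, the change from B3LYP-D3(BJ)/def2-SVP to B3LYP-D3(BJ)/def2-TZVP//B3LYP-D3(BJ)/def2-SVP moves the barrier, counted from the reactant at its lowest located minimum, by 0.6 kcal/mol, which counts as about the same. Finally, in electronic energy in the gas phase, the change from B3LYP-D3(BJ)/def2-SVP to M06-2X/def2-TZVP//B3LYP-D3(BJ)/def2-SVP raises the barrier, counted from the reactant at its lowest located minimum, by 6.5 kcal/mol.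

B: Where does the step lead?

A: The step has a reaction energy of 8.8 kcal/mol in electronic energy between the minima at the two ends of the path at B3LYP-D3(BJ)/def2-SVP in the gas phase. It also has a reaction energy of 17.6 kcal/mol in electronic energy between the minima at the two ends of the path at ωB97M-V/def2-TZVP//B3LYP-D3(BJ)/def2-SVP in the gas phase. The calculation adds a reaction energy of 22.1 kcal/mol in electronic energy between the separate, relaxed molecules of the two sides at ωB97M-V/def2-TZVP//B3LYP-D3(BJ)/def2-SVP in the gas phase.

B: The blind forecast of 8.0 kcal/mol for the reaction energy in electronic energy between the separate, relaxed molecules of the two sides at ωB97M-V/def2-TZVP//B3LYP-D3(BJ)/def2-SVP in the gas phase came out 14.1 kcal/mol too low.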